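`C[N:3]=[N+:2]=[N-:6].c1ccc(C[C:8]#[CH:4])nc1`

The ring to keep in view has five atoms, N3, N2 and N6 from one molecule and C8 and C4 from the other, all labelled in `C[N:3]=[N+:2]=[N-:6].c1ccc(C[C:8]#[CH:4])nc1>>C[n:3]1[n:2][n:6][cH:4][c:8]1Cc1ccccn1`. The nitrogen partner is methyl azide: three nitrogens in a row, N3 carrying the methyl group, N2 in the middle with the formal plus charge, N6 at the free end with the formal minus charge. The other partner is a pyridine with a short side chain. The ring carbon next to the pyridine nitrogen bears a methylene group, that methylene sits on C8, and C8 is triple-bonded to C4, the terminal carbon with its one hydrogen. Two bonds form and none breaks as drawn: N3-C8 forms between the methyl-bearing nitrogen and the methylene-bearing alkyne carbon, and N6-C4 forms between the free end of the azide and the terminal alkyne carbon. New in the product is a five-membered ring of three nitrogens and two carbons, with the methyl group on one ring nitrogen and the pyridylmethyl group on the neighbouring ring carbon.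

This reaction's class has a card (a summary in numbers, counted over reactions of one class), which rests on 52 reactions of our own computing; each is, as drawn, a 1,3-dipolar cycloaddition of an azide to an alkyne; these reactions all pair an azide with a terminal alkyne; for each the path counted is the one that bonds the substituted carbon of the alkyne to the substituted nitrogen of the azide. From member to member of the card the group on the azide's nitrogen and the group on the methylene carbon beside a terminal triple bond change; as drawn they differ in nothing else. Electronic energies throughout, at ωB97M-V/def2-TZVP//B3LYP-D3(BJ)/def2-SVP in the gas phase; barriers are measured from the separated molecules. The card's median barrier is 18.0 kcal/mol, and eight of ten of its barriers lie between 16.4 kcal/mol and 19.3 kcal/mol. The card checks itself: one member is left out and estimated by the median of the rest, and so each in turn; the mean miss is 1.1 kcal/mol, and for 88% of the members the estimate comes within two kcal/mol. The card's estimate for this reaction, made without it, comes to 18.0 kcal/mol. The calculation on this reaction itself puts the barrier at 18.7 kcal/mol. This reaction's barrier falls inside the span of eight of ten of the card's barriers. The estimate missed by 0.7 kcal/mol, too low; that is smaller than the card's mean error of 1.1 kcal/mol. At the saddle point, for N3-C8 the card's middle eight tenths run from 2.20 Å to 2.25 Å, the card's estimate is 2.23 Å, the calculated length 2.21 Å; for N6-C4 the card's middle eight tenths run from 2.10 Å to 2.16 Å, the card's estimate is 2.12 Å, the calculated length 2.15 Å. N3-C8 is the longer of the two forming bonds in the card's estimate and in the calculation alike.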